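The bonds to be made and broken carry their atom labels in the reaction as drawn: `CCN=[C:1]=[N:9]C.C[C:3](=[O:7])[OH:6]>>CC/N=[C:1](/[NH:9]C)[O:7][C:3](C)=[O:6]`. The step drawn here, read from left to right, is an addition of a carboxylic acid to a carbodiimide over a ring of six, giving the O-acylisourea. N9-H6 and C1-O7 are the two bonds that form, and O6-H6 is the one that breaks. The reactant side holds two molecules. In the carbodiimide, C1 is the central carbon of a chain of three atoms joined by two double bonds, with a methyl group on N9 and an ethyl group on the other nitrogen. In the carboxylic acid, C3 carries a methyl group, O7 is the doubly bonded oxygen, and O6 is the oxygen that bears H6. The product side holds one molecule, the O-acylisourea, in which O7 bridges C1 and C3. O7-C3 drops to a single bond, and C3-O6 rises to a double bond, which leaves O6 as the carbonyl oxygen of an acetyl group on O7. The former H6 is bonded to N9 on the product side, and N9-C1 drops to a single bond.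

A reaction energy here is the product side's energy less the reactant side's, taken between the separate, relaxed molecules of the two sides; a single level serves throughout, B3LYP-D3(BJ)/def2-SVP in the gas phase, for geometries and harmonic frequencies too; throughout this class two molecules become one; each species counts as an ideal gas at 1 atm, 298.15 K. This step's reaction energy is -20.9 kcal/mol in electronic energy and -5.1 kcal/mol in free energy: a correction of +15.8 kcal/mol. Two molecules end as one, so free motion has turned into vibration: the entropy term alone comes to +13.6 kcal/mol; the rest of the correction, +2.2 kcal/mol, is zero-point energy and thermal enthalpy. Whatever the class, over 22,021 computed steps in which two molecules become one, the largest with 28 non-hydrogen atoms, the corrections centre on a median of +18.1 kcal/mol, with four in five between +16.1 kcal/mol and +19.7 kcal/mol; for a step whose class is not counted, that gives: electronic reaction energy plus 18.1 kcal/mol, margin 2.0 kcal/mol. That count is mostly of cycloadditions, though, and a whole class of any kind can lie outside its margin, often at about 15 kcal/mol. +15.1 kcal/mol is the median correction of 49 counted steps of this one class; four in five of them lie from +14.5 kcal/mol to +16.5 kcal/mol; this step lies inside that range. On a further step of the class the estimate of the reaction energy in free energy is its electronic reaction energy plus 15.1 kcal/mol, give or take 1.4 kcal/mol, as far as that range reaches from the median; a margin here is on the correction alone, not on the reaction energy's own accuracy. For this step the coarser estimate is -2.8 kcal/mol, the computed value -5.1 kcal/mol: 2.3 kcal/mol away, outside the coarser rule's margin of 2.0 kcal/mol. By the class's median, -20.9 kcal/mol plus 15.1 kcal/mol, the estimate for this step is -5.8 kcal/mol: a gap of 0.7 kcal/mol to the computed -5.1 kcal/mol, inside the class's margin of 1.4 kcal/mol; here the class's rule comes nearer.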